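The question is which bonds change in the step `CC/[C:4](=[CH:3]/[CH:1]=[CH2:5])[CH:7]=[CH2:2]>>CC[C:4]1=[CH:7][CH2:2][CH2:5][CH:1]=[CH:3]1` and what barrier the calculation gives for it. The step drawn here, read from left to right, is a 6 pi electrocyclic ring closure.

An ethyl group sits on C4, one of the two carbons of the central double bond, C3-C4. The ethyl group is attached through its methylene carbon and has no bond on the list of changes. C3, the partner of C4, bears one hydrogen. Next to these two stand C1 and C7, each bearing one hydrogen and no substituent. The chain ends in C5 and C2, two methylene ends with two hydrogens each. The reactant is thus an open chain of six carbons, in the order C5, C1, C3, C4, C7, C2, with double bonds at C5-C1, C3-C4 and C7-C2. As drawn, C1 and C7 stand on the same side of the C3-C4 double bond, and the ethyl group stands on the side opposite C1. Neither side of the reaction carries a heteroatom or a formal charge.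

The two chain ends join: the new bond C5-C2 forms. C5-C1 drops to a single bond, C3-C4 drops to a single bond, and C7-C2 drops to a single bond. C1-C3 rises to a double bond, and C4-C7 rises to a double bond.

The product is a six-membered carbon ring with two double bonds, and the ethyl group stands on a ring carbon of one of them. C5 and C2 are still methylene carbons, each with two hydrogens, now bonded to each other.

Geometries from B3LYP-D3(BJ)/def2-SVP; on them electronic energies in the gas phase, barriers from the reactant at its lowest located minimum. The barrier of this step: 30.4 kcal/mol at M06-2X/def2-TZVP; 30.0 kcal/mol at ωB97M-V/def2-TZVP; the move, -0.4 kcal/mol. That move has a median of -0.4 kcal/mol in its class (171 steps computed alike) and runs from -1.0 kcal/mol to +0.2 kcal/mol in eight of ten: this step lies inside that span. Between M06-2X/def2-TZVP and ωB97M-V/def2-TZVP the class's median move is small, -0.4 kcal/mol: on a next step of this class computed alike it is the allowance that counts: 0.6 kcal/mol around the barrier at M06-2X/def2-TZVP with the median added, as in eight of ten or more of these steps. Held against this step: the sum, 30.0 kcal/mol, lies 0.0 kcal/mol from the barrier at ωB97M-V/def2-TZVP, 30.0 kcal/mol: inside the allowance.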